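Question: for the step `[CH:10](c1c(-c2ccccc2)[nH]c2c1cc(c(OC)c2)-c1ocnc1)=[O:4].[N:1]1([C:7]2=[CH:5]COCC2)CCC[C@H]1[C:3]([OH:9])=O>>O=[C:3]([C@@H]1CCC/[N+:1]1=[C:7]1/CCOC[C@H:5]1[C@@H:10](c1c2c(cc(OC)c(-c3ocnc3)c2)[nH]c1-c1ccccc1)[OH:4])[O-:9]`, how large is the barrier, and how long are C10-C5 and O4-H9 at the transition state?

The forecaster thought that the nucleophilic carbon C5 of the pyranone proline enamine would attack the formyl carbon C10 of the substrate. It reasoned that the carboxylic acid would hand H9 from O9 to O4 in a compact cyclic transition state. The forecaster expected the developing alkoxide to be neutralized as it formed. The forecaster judged the aldehyde to be a poor electrophile. The forecaster reasoned that the indole ring nitrogen would donate through the ring into the carbonyl, and that attack would sacrifice this push-pull conjugation. The phenyl group beside C10 and the substituent on C5 should make the approach more hindered than for a simple aldehyde. These points should give a higher barrier than for a benzaldehyde-type acceptor. The forecaster argued that the same donation would make O4 basic enough to take up the acidic proton readily and lower the cost. The forecaster reasoned that charge separation would go unstabilised in the gas phase, and that this would favour a late transition state. The forecaster expected a C10-C5 distance typical of an enamine addition with much of the bonding in place. The proton should sit closer to O4 than to O9. The forecaster assumed an electronic cost and added a further share for the loss of entropy in the tightened cyclic arrangement.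

The drawing shows an addition of a proline enamine to an aldehyde. As drawn, C10-C5 and O4-H9 form and H9-O9 breaks. C7-C5 falls to a single bond, N1-C7 becomes double and C10-O4 turns into a single bond. In the drawn product, N1 bears a positive formal charge and O9 a negative one.

Both geometries and energies were produced by a neural network potential, OrbMol v2. The zero is the complex of both partners, with gas-phase free energy (low modes after Grimme, 298 K, 1 atm). This step has a barrier that comes to 22.3 kcal/mol. The blind guess of 17.0 kcal/mol for the barrier turned out 5.3 kcal/mol too low. The same step carries a reaction energy of 12.3 kcal/mol from start to end of the path. The start is one located arrangement of the partners, in one conformer, which need not be the lowest.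

Now the bonds at the transition state. GFN2-xTB gave the bond orders, of Wiberg's kind. The three bonds that form or break show a C10-C5 bond order of 0.49 at the saddle point, an O4-H9 bond order of 0.25 and an H9-O9 bond order of 0.57. In the enamine part, the calculation returns a C7-C5 bond order of 1.27 beside an N1-C7 bond order of 1.42. The two oxygen-bearing groups show a C10-O4 bond order of 1.33 and an O9-C3 bond order of 1.28.

The lengths answer the second part of the question. The acid group shows H9-O9 of length 0.98 Å at the path's start, and the saddle point shows H9-O9 at 1.09 Å in the transition structure. For the new carbon-carbon bond, the optimised structures have C10-C5 of length 1.58 Å at the product end and C10-C5 at 1.90 Å in the transition state. The guess of 1.95 Å for C10-C5 came out 0.05 Å too long. For the bond that H9 makes to the carbonyl oxygen, the two pictures show O4-H9 at 0.99 Å in the path's last minimum and O4-H9 at 1.35 Å at the saddle. The forecast of 1.25 Å for O4-H9 turned out 0.10 Å too short. The potential was built to copy ωB97M-V with def2-TZVPD. One shift fitted to DFT on like steps lowered the energy of the saddle point by three tenths of a kcal/mol.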